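We begin with what the forecaster had in front of it: the structures, the bonds that change, the level and the medium. It saw no number of the calculation. Let us put the step on the board: `c1cc([C@H]2N(c3cc(OC)c(c(c3)OC)OC)C(=O)[C@@H:9]2[C@@H:4](c2sccc2)[O:8][C:7](=[O:2])C)ccc1OC>>O(C)c1c(OC)cc(cc1OC)N1C(=O)/[C:9](=[CH:4]\c2sccc2)[C@H]1c1ccc(cc1)OC.[OH:2][C:7](C)=[O:8]`. This is a loss of acetic acid from an acetate.

In the reactant, C9 is a member of the four-membered ring and bears H9 and C4. C4 carries the thienyl ring and the oxygen O8, and C7 joins O8 to the carbonyl oxygen O2. On the product side O2-H9 forms, while C4-O8 and C9-H9 break. C7-O2 turns into a single bond, and both O8-C7 and C9-C4 rise to a double bond.

The forecaster reasoned that the electron-rich thienyl ring would stabilise the positive charge building on C4 as acetate leaves. It argued that H9 should be relatively acidic next to the lactam carbonyl, and that this should help the acetate oxygen remove it. The forecaster thought that the same carbonyl would disfavour positive charge near C4. It assumed that a double bond at C9 would cost energy in the four-membered ring, and that the ring would constrain syn removal of the proton. The gas phase should offer no stabilisation of charge separation. The barrier should then come from a balance of these effects. The forecaster pictured a polar and ion-pair-like transition state with C4-O8 substantially stretched. It expected the proton in flight but well bound toward O2, given the acidic carbon-hydrogen bond.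

Now to the calculation. OrbMol v2 (a neural network potential) gave both geometries and energies. The potential was built to copy ωB97M-V in def2-TZVPD. The electronic energies were corrected by a small network taught on similar steps at the potential's target DFT level. We take the energies on these terms: barriers count from the reactant-side minimum, as gas-phase free energy (low modes after Grimme, 1 atm and 298 K). For the height of the step, the computation gives a 37.0 kcal/mol barrier. The blind forecast of 36.0 kcal/mol for the barrier lies 1.0 kcal/mol under the calculated value. For the step as a whole we write down a 2.2 kcal/mol reaction energy, from the first minimum to the last, the products staying together as one complex. One initial conformer lies behind the barrier.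

Next, the bonds themselves. Wiberg bond orders were computed with GFN2-xTB. Around C7 we read a C7-O2 bond order of 1.40 in the transition structure and an O8-C7 bond order of 1.48. Between the ring carbon C9 and C4 the computation gives a C9-C4 bond order of 1.24. The bonds that form and break carry an O2-H9 bond order of 0.42, a C4-O8 bond order of 0.35 and a C9-H9 bond order of 0.40.

Now the distances, with H9 in view. On its carbon side we note C9-H9 measuring 1.09 Å at the path's start and a C9-H9 distance of 1.38 Å at the transition state. The leaving oxygen gives C4-O8 of length 1.45 Å in the path's first minimum and a C4-O8 distance of 1.93 Å in the transition structure. The forecast of 2.25 Å for C4-O8 is 0.32 Å longer than the calculated value. For the oxygen that takes up H9 we write an O2-H9 distance of 0.97 Å at the end of the path and an O2-H9 distance of 1.23 Å in the transition state. The guess of 1.28 Å for O2-H9 is 0.05 Å longer than the calculated value. The thermal terms stem from the potential without the correction.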